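`Cl[C:1]1=[C:9](Cl)[C:3](=[O:10])[C:8](=[O:4])[O:5]1>>[O+:4]#[C-:8].Cl[C:1](=[O:5])[C:9](Cl)=[C:3]=[O:10]`

`CC(=O)c1ccc([C:1]2=[C:9](Cl)[C:3](=[O:10])[C:8](=[O:4])[O:5]2)cc1>>CC(=O)c1ccc([C:1]([C:9](Cl)=[C:3]=[O:10])=[O:5])cc1.[C-:8]#[O+:4]`

As drawn, from left to right, either reaction is a loss of carbon monoxide from a furan-2,3-dione to an alpha-oxoketene.

What stays the same for the chloro member and the 4-acetylphenyl member is the ring of five atoms: C1, C9, C3, C8 and O5. C1 and C9 share the ring double bond, and C9 carries a chlorine. C3 is a ketone carbon bearing O10. C8 bears O4 as the carbonyl of the cyclic ester, and O5 joins C8 back to C1.

The bond changes are also common to both. O5-C8 breaks and C8-C3 breaks, and C8 departs with O4 as carbon monoxide, with C8-O4 rising to a triple bond. Along the open chain left behind, O5-C1 rises to a double bond, C9-C1 drops to a single bond and C3-C9 rises to a double bond. C3 ends up doubly bonded to both C9 and O10, which makes the ketene unit, and C1 ends up as a carbonyl carbon with O5 as its oxygen.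

The one group that changes sits on C1. It is a chlorine in the chloro member and a benzene ring in the 4-acetylphenyl member, with an acetyl group para to C1. C1 is next to a breaking bond: it is joined to O5, one end of O5-C8.

Carbon monoxide comes out of both reactions. The other product keeps the group on C1: an acid chloride carbonyl in the chloro member, an aryl ketone carbonyl with the acetyl group untouched in the 4-acetylphenyl member.

The numbers compared are electronic energies at B3LYP-D3(BJ)/def2-SVP; the zero of both barriers is the reactant at its lowest located minimum; one set of geometries, from the gas phase, serves both media; gaps of 1.0 kcal/mol or less are left uncalled.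

For the chloro member the barrier in the gas phase is 21.6 kcal/mol, for the 4-acetylphenyl member it is 35.0 kcal/mol; the chloro member's is the lower by 13.4 kcal/mol.

The barriers in a conductor-like polarizable continuum model of acetonitrile are 23.2 kcal/mol for the chloro member and 37.7 kcal/mol for the 4-acetylphenyl member; the chloro member's is the lower by 14.5 kcal/mol.

Between the gas phase and the conductor-like model of acetonitrile the two barriers move by +1.6 kcal/mol (the chloro member) and +2.7 kcal/mol (the 4-acetylphenyl member); the 4-acetylphenyl member's barrier less the chloro member's makes a gap of +13.4 kcal/mol before the change and of +14.5 kcal/mol after, a move of 1.1 kcal/mol.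

Taking the counted pairs of the class together, 345 pairs of 238 reactions, a gap moves by 0.4 kcal/mol in the median where a barrier moves by 3.0 kcal/mol (sizes alone), and by 0.9 kcal/mol or less in eight pairs of ten; where the gap is called in the gas phase, in 196 pairs, the order holds in the conductor-like model of acetonitrile in 183, turns in none and is too close to call in 13; this pair is among those counted.

When a further pair of the class is taken up, the gap in the conductor-like model of acetonitrile is estimated as the gap in the gas phase, plus or minus 0.9 kcal/mol in eight cases of ten; a single barrier is another matter: its median move, 3.0 kcal/mol, is at least twice the gap's, 0.4 kcal/mol; none of these numbers says how accurate the continuum model is.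

Worked on this pair: a move of 1.1 kcal/mol, beyond the allowance of 0.9 kcal/mol; the order of the two holds, with the chloro member the lower in the gas phase as in the conductor-like model of acetonitrile.

How often such an estimate holds was counted on some computed cases of the class; for further cases it may hold less often.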